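In `Br[C:9]#[N+:6][O-:7].CC(=O)C1=CC(=O)[CH:2]=[CH:4]C1=O>>CC(=O)C1=CC(=O)[C@@H:2]2[O:7][N:6]=[C:9](Br)[C@@H:4]2C1=O`, which bonds have to change, and how high is the barrier?

Start with the bonds. Two have to be made: C9-C4 forms and O7-C2 forms. None is broken outright, but two drawn multiple bonds give up order: C9-N6 drops to a double bond, and C4-C2 drops to a single bond.

Now read the partners one at a time. The smaller partner is `[O-:7][N+:6]#[C:9]Br`. C9 carries the bromine and a triple bond to N6, N6 bears a formal plus charge, and O7 bears a formal minus charge. The chain C9, N6, O7 has C9 and O7 as its two ends, and those ends are the atoms that take up the new bonds. N6 gains no new neighbour.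

The ring partner is `CC(=O)C1=CC(=O)[CH:2]=[CH:4]C1=O`. It is a six-membered ring with two ring carbonyl carbons opposite each other, an acetyl group and two ring carbon-carbon double bonds. One of those double bonds joins C2 and C4, and each of these two carbons carries one hydrogen. The other double bond bears the acetyl group at one end, and it stands unchanged in the product.

C2 and C4 differ. Each is bonded to a ring carbonyl carbon, but the carbonyl carbon on C4 is bonded in turn to the ring carbon with the acetyl group, while the carbonyl carbon on C2 is bonded to the ring carbon with a hydrogen. The reaction as drawn joins C9 to C4 and O7 to C2.

That gives the product `CC(=O)C1=CC(=O)[C@@H:2]2[O:7][N:6]=[C:9](Br)[C@@H:4]2C1=O`. It has a new five-membered ring, made of C2, O7, N6, C9 and C4, fused to the six-membered ring at C2 and C4. The formal charges on N6 and O7 are gone, and C2 and C4 are now stereocentres.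

At the saddle point between the complex of the two partners and this product, the reacting atoms C9, N6, O7, C2 and C4 form a ring of five atoms. Now for the height of that saddle point.

Each number in a solvent rests on single points at the gas-phase geometries, in electronic energy at B3LYP-D3(BJ)/def2-SVP, and is set against the gas phase; the barrier is counted from the complex of the two partners; up to 0.5 kcal/mol counts as about the same. For this saddle point the calculation finds a barrier of 10.5 kcal/mol in the gas phase. The bromine on C9 and the acetyl group on the ring stay in place through this step. In acetonitrile the conductor-like model raises the barrier by 0.5 kcal/mol and SMD leaves it unchanged to the tenth of a kcal/mol: both count as about the same as in the gas phase. In toluene the conductor-like model raises the barrier by 0.3 kcal/mol and SMD raises it by 0.1 kcal/mol: both count as about the same as in the gas phase. Between the two solvents in the conductor-like model the barrier differs by 0.2 kcal/mol, which counts as about the same. Charges are IAO charges. The labelled atoms are C9, N6 and O7 of the bromine-bearing partner and C2 and C4 of the ring partner; at them C9-C4 and O7-C2 form, C9-N6 drops to a double bond, and C4-C2 drops to a single bond. The labelled atoms bear 0.22 e less charge, whatever its sign, at the transition state than at the reactant end of the path. In every 100 steps computed alike whose labelled atoms bear over 0.10 e less charge, signs aside, at the transition state, acetonitrile in the conductor-like model lowers the barrier in 31, raises it in 33 and leaves it about the same in 36: this step belongs to the 36 with about the same barrier; in SMD acetonitrile leaves this step's barrier about the same.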